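`C/[CH:3]=[N+:6](/C)[O-:5].FC[C:4]#[CH:8]>>C[C@@H:3]1[N:6](C)[O:5][C:4](CF)=[CH:8]1`

`C/[CH:3]=[N+:6](/C)[O-:5].COCC[C:4]#[CH:8]>>COCC[C:4]1=[CH:8][C@H:3](C)[N:6](C)[O:5]1`

The pair shown is made of two reactions of a single class: from left to right as drawn, a 1,3-dipolar cycloaddition of a nitrone to an alkyne each time.

The fluoro member and the methoxymethyl member start from one and the same nitrone, with C3 double-bonded to N6 and O5 on N6. The partner on the left-hand side is a terminal alkyne each time: C8 carries the hydrogen, and C4 carries a methylene carbon. On the right-hand side of each reaction stands a single molecule, a five-membered ring made of C3, N6, O5, C4 and C8. This ring has two bonds that the left-hand side lacks, C3-C8 and O5-C4. The C3-N6 double bond drops to a single bond. C8-C4, a triple bond on the left, is drawn as a double bond in the ring. The formal charges on N6 and O5 are gone, and, as drawn, no pair of bonded atoms comes apart. The one changed group hangs on the methylene carbon attached to C4: that carbon bears a fluorine in the fluoro member and a methoxymethyl group in the methoxymethyl member. On the left, the group is thus one carbon away from the alkyne carbon C4. On the right, it is one carbon away from the ring atom C4, outside the ring.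

What is compared throughout is the reaction energy at B3LYP-D3(BJ)/def2-SVP in the gas phase; one definition serves both members: right-hand side less left-hand side, taken between the separate, relaxed molecules of the two sides; reaction energies are ranked with their signs, the more negative being the lower, and not ranked at 1.0 kcal/mol or less apart; the same structures, optimised at B3LYP-D3(BJ)/def2-SVP, are used for both kinds of energy, and the harmonic frequencies come from that level; in the free energies the temperature is 298.15 K and each molecule is an ideal gas at 1 atm; a product that is one molecule has less free motion than the two reactants had, and only the free energy counts that loss of entropy.

The fluoro member's reaction energy in electronic energy amounts to -50.8 kcal/mol, the methoxymethyl member's to -49.9 kcal/mol; neither is named as the lower, since 0.9 kcal/mol is too close to call.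

The fluoro member has a reaction energy of -33.4 kcal/mol in free energy, the methoxymethyl member one of -31.7 kcal/mol; the difference comes to 1.7 kcal/mol, and the lower value belongs to the fluoro member.

The difference, the methoxymethyl member's reaction energy less the fluoro member's, is itself a reaction energy: that of a formal exchange, the methoxymethyl member's reaction run forwards and the fluoro member's run backwards.

From electronic energy to free energy, +17.4 kcal/mol is the shift of the fluoro member's reaction energy and +18.2 kcal/mol that of the methoxymethyl member's; the difference between the two changes by 0.8 kcal/mol, from +0.9 kcal/mol to +1.7 kcal/mol.

Within the class (299 counted pairs from 305 reactions), 0.5 kcal/mol is the median size of a difference's change, 16.8 kcal/mol that of a reaction energy's shift; in eight pairs out of ten the change is 1.1 kcal/mol or less; for the 191 pairs that can be ranked in electronic energy, the ranking in free energy is the same in 175, reversed in none and too close to call in 16; this pair was itself counted.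

For one more pair from the class, the difference in electronic energy serves as the estimate in free energy, to within 1.1 kcal/mol eight times out of ten; the lower member stays the lower in 175 of 191 pairs that can be ranked; the 0.5 kcal/mol of a difference compares with 16.8 kcal/mol for a reaction energy on its own: at least double; the counts compare one setting with the other and give no verdict on the harmonic treatment.

This pair: a change of 0.8 kcal/mol in the difference, within the 1.1 kcal/mol that covers eight pairs in ten; the call is too close in electronic energy; in free energy the lower reaction energy belongs to the fluoro member.

How often such an estimate holds was counted on some computed cases of the class; for further cases it may hold less often.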